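`COC(C[C:7](C)([CH3:5])[S@@:6](C)=[O:2])OC`

The bonds to make and break here lie among H5, O2, C5, C7 and S6 in `COC(C[C:7](C)([CH3:5])[S@@:6](C)=[O:2])OC>>COC(C[C:7](C)=[CH2:5])OC.C[S:6][OH:2]`. As drawn, from left to right, this step is a sulfoxide syn elimination.

On the left stands one molecule, `COC(C[C:7](C)([CH3:5])[S@@:6](C)=[O:2])OC`, a sulfoxide. Its sulfur, S6, holds a methyl group and the oxygen O2, and it is tied through C7-S6 to a carbon with no hydrogen on it. C7 carries two methyl groups and a methylene link to a dimethyl acetal carbon. C5 is the carbon of one of those methyl groups, and H5 is one of its three hydrogens.

On the right stand two molecules. `C=C(C)CC(OC)OC` is an alkene with the dimethyl acetal at the end of its chain. `C[S:6][OH:2]` is methanesulfenic acid, with S6 between its methyl group and O2.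

H5-C5 breaks and H5-O2 forms, which puts the hydrogen from the methyl carbon on the sulfoxide oxygen. C7-S6 breaks, which parts the sulfur from the carbon chain. C5-C7 rises to a double bond, and C5 ends as a terminal methylene carbon with two hydrogens. O2 is drawn with a double bond to sulfur on the left and a single bond on the right. S6 is drawn as a stereocentre on the left, and the sulfur on the right carries no such mark. Neither side carries a formal charge.

Both reaction energies are taken between the separate, relaxed molecules of the two sides, the reactant side's energy being taken off the product side's; energies, geometries and harmonic frequencies alike come from B3LYP-D3(BJ)/def2-SVP, gas phase; throughout this class one molecule becomes two. This step's reaction energy is 13.5 kcal/mol in electronic energy and 11.0 kcal/mol with zero-point energy: a correction of -2.5 kcal/mol. Every vibration keeps some energy even at absolute zero, its zero-point energy, and the correction is the change of that energy; one molecule ends as two, so some vibrations have turned into free motion, and the product side holds less zero-point energy. Over all 8,900 computed steps in which one molecule becomes two, whatever their class, none larger than 27 non-hydrogen atoms, the median of the corrections is -3.7 kcal/mol and four in five fall between -5.0 kcal/mol and -2.4 kcal/mol; for any such step of a class not counted here the rule by the count of molecules says: take 3.7 kcal/mol off its electronic reaction energy; margin 1.3 kcal/mol. Counting this class alone, 127 steps give a median correction of -2.9 kcal/mol, four in five between -3.2 kcal/mol and -2.5 kcal/mol; this step lies at the upper end of that range. For a further step of the class: take 2.9 kcal/mol off its electronic reaction energy to obtain the one with zero-point energy; margin 0.4 kcal/mol (how far that range reaches from its median: at least four in five of the counted steps stay within that margin); what the margin covers is the correction's spread, not the error of a reaction energy. For this step the count of molecules alone leads to 9.8 kcal/mol, the calculation to 11.0 kcal/mol: a gap of 1.2 kcal/mol, inside the count's margin of 1.3 kcal/mol. Worked with the class's median, 13.5 kcal/mol less 2.9 kcal/mol comes to 10.6 kcal/mol, which lies 0.4 kcal/mol from the computed 11.0 kcal/mol, inside the class's margin of 0.4 kcal/mol; here the class's rule comes nearer.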